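A: Here is the step: `[Pd+:1]<-1(<-[P:2](c2ccccc2)(c2ccccc2)CCC[P:4]1(c1ccccc1)c1ccccc1)[C@H:3]([CH2:6]c1ccccc1CN1C(C(C)(C(O1)=O)C)=O)C(OC)=O>>[PdH+:1]<-1<-2(<-[P:2](CCC[P:4]1(c1ccccc1)c1ccccc1)(c1ccccc1)c1ccccc1)<-[CH:6](c1ccccc1CN1OC(=O)C(C1=O)(C)C)=[CH:3]2C(=O)OC`. Begin at the far end, with the ring in which nitrogen and oxygen are bonded, each flanked by a carbonyl, and a carbon with a pair of methyl groups between those carbonyls.

B: A methylene ties that nitrogen to a benzene ring, and the neighbouring ring position holds C6. C6 carries H6 and is bonded to C3, which holds a methyl ester and reaches the metal through Pd1-C3.

A: What happens here is the loss of a beta hydrogen from a cationic palladium alkyl to the metal.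

B: An arrow shows a ligand atom that lends electrons to the metal, and arrows from neighbouring carbons stand for one side-on hold.

A: Geometries and energies stem from OrbMol v2, a neural network potential.

B: What else sits on Pd1? I see P2 and P4, each holding a pair of phenyl rings, with a carbon chain between them.

A: In the starting complex Pd1 carries bis(diphenylphosphino)propane. The complex is a cation with one charge, computed without a counterion.

B: Which atoms move?

A: In the drawing Pd1-H6 forms while C6-H6 breaks; C6 joins Pd1 as part of the bound alkene.

B: Is there a contact at the start beyond the drawn bonds?

A: At the start H6 and C6 are held by Pd1 in an agostic contact that is not drawn.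

B: What stands opposite what on the metal?

A: At the start C3 stands across Pd1 from P4, at the end the former H6 from P2, and no rearranged form was computed.

B: How do the groups on the alkene lie?

A: The bound alkene ends with its two groups on opposite sides of the double bond.

B: Now the shape, beginning with the hydrogen. C6-H6 is 1.21 Å at the outset and 1.72 Å at the top. At the top Pd1-H6 is 1.58 Å, at the finish 1.57 Å.

A: On the carbon side, at the outset Pd1-C6 is 2.30 Å, at the top 2.27 Å. Pd1-C3 is 2.06 Å at the outset, 2.16 Å at the top and 2.28 Å at the finish. At the outset C3-C6 is 1.49 Å, at the top 1.41 Å, at the finish 1.37 Å.

B: And the phosphorus atoms?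

A: Pd1-P2 goes from 2.26 Å through 2.33 Å at the top to 2.36 Å. Pd1-P4 is 2.33 Å at the outset, 2.28 Å at the top and 2.24 Å at the finish.

B: Which level stands behind the energies?

A: OrbMol v2 aims to copy ωB97M-V/def2-TZVPD, and a small network trained at this level on like steps corrected the electronic energies.

B: Does the moving hydrogen count in them?

A: Zero-point energy is not part of the electronic energies, while a hydrogen moves in this step.

B: Then give me the climb.

A: The scale is gas-phase electronic energy, from the first minimum, except where stated. The step takes a climb of 5.1 kcal/mol in electronic energy to the saddle point. The barrier rests on one starting conformer.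

B: And at temperature?

A: The same step has a free energy barrier of 3.9 kcal/mol at 298 K and one atmosphere (low modes after Grimme). The thermal terms stem from the uncorrected potential.

B: Where does it finish?

A: The step ends 3.4 kcal/mol above its start in electronic energy. In free energy at 298 K the end lies at 2.8 kcal/mol against the start.

B: How far can these barriers be trusted?

A: In one direction, forward or back, the barrier lies near the method's error.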